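Which bonds change when this bicyclic molecule gives off dinitrogen, and what stands on each side of the arrow?

Start with the groups at the reacting atoms, as drawn in `C1CC1[C@H]1C[C@H:8]2[CH:2]=[N:9][C@@H:7]1[N:3]=[N:6]2>>C1CC1[C@H]1C[CH:8]=[CH:2][N:9]=[CH:7]1.[N:6]#[N:3]`: C8 carries one hydrogen and a ring methylene, and C7 carries one hydrogen and the ring carbon that bears the cyclopropyl group. As drawn, from left to right, this step is a retro-Diels-Alder loss of dinitrogen from the bicyclic adduct of an azine and an alkene.

On the left stands one molecule, in which the bridgeheads C8 and C7 are linked three ways: through C2 and N9, joined by a double bond; through N6 and N3, also joined by a double bond; and through the methylene and the cyclopropyl-bearing carbon. C8 holds C2 and N6, while C7 holds N9 and N3. On the right stand two molecules: dinitrogen, made of N6 and N3, and an organic ring that carries the cyclopropyl group. That ring has six members, five carbons and one nitrogen. The C8-N6 bond breaks, and the N3-C7 bond breaks. C8-C2 rises to a double bond, and C7-N9 rises to a double bond, while N9-C2 drops to a single bond. N6-N3 is a triple bond in the dinitrogen on the right.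

By reaction energy is meant the difference between the separate, relaxed molecules of the two sides; the comparison is of electronic energies in the gas phase; one set of geometries, optimised at B3LYP-D3(BJ)/def2-SVP, serves both levels. The reaction energy of this step is -35.0 kcal/mol at M06-2X/def2-TZVP, -33.2 kcal/mol at ωB97M-V/def2-TZVP; the shift is +1.8 kcal/mol. For this class (538 counted steps), the same change of level shifts the reaction energy by +2.1 kcal/mol in the median, by +1.8 kcal/mol to +2.5 kcal/mol in eight of ten; this step, one of those counted, lies at the lower end of that span. With a further step of this class in hand, the class's rule gives its reaction energy at ωB97M-V/def2-TZVP as the one at M06-2X/def2-TZVP plus 2.1 kcal/mol; the margin is 0.4 kcal/mol, that span's farthest reach from its median; what the margin covers is the shift's spread among the counted steps, not the error of either level. This step by the rule: -35.0 kcal/mol plus 2.1 kcal/mol comes to -32.9 kcal/mol; at ωB97M-V/def2-TZVP the calculation gives -33.2 kcal/mol; the difference, 0.3 kcal/mol, is inside the margin.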